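`[CH2:2]=[N+:9]=[N-:7].CC(=O)c1ccc([C:6]#[CH:1])cc1>>CC(=O)c1ccc([C:6]2=[CH:1][CH2:2][N:9]=[N:7]2)cc1`

`[CH2:2]=[N+:9]=[N-:7].Fc1c(F)c(F)c([C:6]#[CH:1])c(F)c1F>>Fc1c(F)c(F)c([C:6]2=[CH:1][CH2:2][N:9]=[N:7]2)c(F)c1F`

The two reactions drawn here belong to one class: read from left to right, each is a 1,3-dipolar cycloaddition of a diazo compound to an alkyne.

Both reactions start from the same diazo compound, a chain of three atoms: the methylene carbon C2, the central nitrogen N9 with a formal positive charge, and the terminal nitrogen N7 with a formal negative charge. Its partner in each case is a terminal alkyne, whose triple bond joins C1, which carries a hydrogen, to C6, which carries a substituted benzene ring. In the 4-acetylphenyl member and the pentafluorophenyl member alike, two new bonds form: C2-C1 and N7-C6. No bond is drawn as breaking. The bond C2-N9 drops to a single bond, and the triple bond C1-C6 is drawn as a double bond in the product. The one change between the two reactions is the group on C6, an atom that gains a bond. In the 4-acetylphenyl member this group is a benzene ring with an acetyl group para to the ring carbon bonded to C6, which places the acetyl group further off from the reacting atoms. In the pentafluorophenyl member it is a benzene ring with a fluorine on each of the five remaining ring carbons, two of them ortho to the ring carbon bonded to C6. Each product is a neutral five-membered ring made up of C6, C1, C2, N9 and N7, with a methylene group at C2.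

Which barrier is the lower is said only for gaps over 1.0 kcal/mol; both members' barriers are counted from the separated molecules; each structure is the one optimised at B3LYP-D3(BJ)/def2-SVP, whatever the level of its energy; every barrier below is an electronic energy in the gas phase.

The 4-acetylphenyl member comes to a barrier of 16.3 kcal/mol at B3LYP/def2-SVP, the pentafluorophenyl member to one of 15.3 kcal/mol, a gap of 1.0 kcal/mol: too close to call.

The 4-acetylphenyl member's barrier stands at 11.5 kcal/mol and the pentafluorophenyl member's at 10.2 kcal/mol at B3LYP-D3(BJ)/def2-SVP; the pentafluorophenyl member's is the lower by 1.3 kcal/mol.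

Between B3LYP/def2-SVP and B3LYP-D3(BJ)/def2-SVP the two barriers move by -4.8 kcal/mol (the 4-acetylphenyl member) and -5.1 kcal/mol (the pentafluorophenyl member); the gap between the two, counted as the pentafluorophenyl member's barrier less the 4-acetylphenyl member's, changes from -1.0 kcal/mol to -1.3 kcal/mol, by 0.3 kcal/mol.

For the 327 pairs counted in this class, which 313 reactions make up, the median size of a barrier's move is 6.9 kcal/mol, that of a gap's move 0.7 kcal/mol; 1.8 kcal/mol or less holds for eight of ten gaps; where the gap is called at B3LYP/def2-SVP, in 238 pairs, the order holds at B3LYP-D3(BJ)/def2-SVP in 184, turns in 11 and is too close to call in 43; the count holds this pair too.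

If a further pair of this class is in question, the gap at B3LYP-D3(BJ)/def2-SVP is estimated as the gap at B3LYP/def2-SVP, plus or minus 1.8 kcal/mol in eight cases of ten; a barrier by itself moves by 6.9 kcal/mol in the median, at least twice as far as a gap (0.7 kcal/mol); these numbers leave aside how near either level comes to the truth.

For this pair the gap's move is 0.3 kcal/mol: within the 1.8 kcal/mol of eight in ten; the order of the two is too close to call at B3LYP/def2-SVP and called at B3LYP-D3(BJ)/def2-SVP, with the pentafluorophenyl member the lower.

How often such an estimate holds was counted on some computed cases of the class; for further cases it may hold less often.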